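I look at the step as drawn: `C[O:8][C:9][CH2:6]C(F)(F)F>>C[O:8]/[CH:9]=[CH:6]\C(F)(F)F`. On the left, C9 carries the methoxy oxygen O8 and is bonded to C6, and those two bonds are all that C9 has. C6 carries the trifluoromethyl group and two hydrogens, one of them H6. A methyl group stands on O8.

Now I read the right side, atom by atom. C9 holds the former H6, O8 and C6. C6 holds one hydrogen and the trifluoromethyl group. So H6 has changed carbons. H6-C6 breaks. H6-C9 forms. C6-C9 rises to a double bond.

As drawn, from left to right, this step is a 1,2-shift of hydrogen in a singlet carbene.

The bonds are settled, and the energies are open. How high is the saddle point above the minimum on the left? What separates the two ends of the path? What does each other level give for those two quantities, on the very same structures?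

I begin with the level of the geometries. The saddle point and the minima on both sides were optimised at B3LYP-D3(BJ)/def2-SVP, and every other level here is a single point on those structures. The level is B3LYP-D3(BJ)/def2-SVP in the gas phase and the energies are given in electronic energy, unless something else is named; a barrier is counted from the minimum at the reactant end of the path.

For the passage of H6 between the two carbons, the calculation finds a barrier of 23.1 kcal/mol in electronic energy above the minimum at the reactant end of the path at B3LYP-D3(BJ)/def2-SVP in the gas phase. The two ends of the step are separated by a reaction energy in electronic energy between the minima at the two ends of the path at B3LYP-D3(BJ)/def2-SVP in the gas phase that comes to -52.5 kcal/mol.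

I now take away the dispersion term and leave the basis set alone. For the hydrogen shift, this single point has a barrier of 23.0 kcal/mol in electronic energy above the minimum at the reactant end of the path at B3LYP/def2-SVP//B3LYP-D3(BJ)/def2-SVP in the gas phase. For the two ends, it has a reaction energy in electronic energy between the minima at the two ends of the path at B3LYP/def2-SVP//B3LYP-D3(BJ)/def2-SVP in the gas phase that comes to -52.4 kcal/mol. The dispersion term is the one thing separating these two levels. At B3LYP-D3(BJ)/def2-SVP, in electronic energy, the D3(BJ) dispersion term moves the barrier, counted from the minimum at the reactant end of the path, by 0.2 kcal/mol, which counts as about the same.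

One level remains, and it differs in functional and in basis set. I keep the same structures and ask for the saddle point again. The answer is a barrier of 22.4 kcal/mol in electronic energy above the minimum at the reactant end of the path at PBE0-D3(BJ)/def2-TZVP//B3LYP-D3(BJ)/def2-SVP in the gas phase. The two ends are separated by a reaction energy in electronic energy between the minima at the two ends of the path at PBE0-D3(BJ)/def2-TZVP//B3LYP-D3(BJ)/def2-SVP in the gas phase that comes to -51.8 kcal/mol. I set this barrier beside the one from the level of the geometries: set against B3LYP-D3(BJ)/def2-SVP, PBE0-D3(BJ)/def2-TZVP//B3LYP-D3(BJ)/def2-SVP moves the barrier, counted from the minimum at the reactant end of the path, by 0.8 kcal/mol, which counts as about the same, both in electronic energy in the gas phase.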